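Look at the groups that sit on the reacting atoms, here in the reaction as drawn: `[BH3-:5][NH3+:1].C/[CH:8]=[N:4]/c1ccc(OC(F)(F)F)cc1>>[BH2:5][NH2:1].C[CH2:8][NH:4]c1ccc(OC(F)(F)F)cc1`. The step drawn here, read from left to right, is a transfer of two hydrogens from an amine borane to an imine. What are you looking at on the left? In the amine borane `[BH3-:5][NH3+:1]`, B5 is bonded to N1, with a formal minus charge on B5 and a formal plus charge on N1. Each of these two atoms bears three hydrogens, and you can pick out H1 on N1 and H5 on B5. The imine `C/[CH:8]=[N:4]/c1ccc(OC(F)(F)F)cc1` has its double bond between C8 and N4. C8 carries a methyl group and one hydrogen. N4 carries a benzene ring, and at the para position of that ring stands a trifluoromethoxy group. Which bonds change? H1 passes from N1 to N4: H1-N1 breaks and H1-N4 forms. H5 passes from B5 to C8: B5-H5 breaks and H5-C8 forms. In the same step, C8-N4 drops to a single bond. And what do you have on the right? The amine `C[CH2:8][NH:4]c1ccc(OC(F)(F)F)cc1` has N4 bearing the former H1 and the ring, while C8 bears the methyl group and two hydrogens, the former H5 among them. The partner `[BH2:5][NH2:1]` keeps two hydrogens on each of B5 and N1, and the formal charges of the amine borane are gone. Every barrier is taken from the separated molecules; barriers are told in electronic energy, at B3LYP-D3(BJ)/def2-SVP; a solvent model enters by single points alone, on the geometries optimised in the gas phase. In the gas phase this step's barrier is 2.4 kcal/mol; in a conductor-like polarizable continuum model of toluene it is 7.7 kcal/mol, and the shift is +5.3 kcal/mol. In the class as counted, 117 steps, the same change of medium shifts the barrier by +5.2 kcal/mol in the median, and by +3.7 kcal/mol to +6.1 kcal/mol in eight of ten; this step belongs to those counted and lies within that span. Turning to a further step of this class, its barrier in the gas phase plus 5.2 kcal/mol stands for the one in the conductor-like model of toluene, the margin being 1.5 kcal/mol, the farthest that the span runs from its median; the margin is on the shift alone, not on how true the continuum model is. Taking this step as the case, 2.4 kcal/mol plus 5.2 kcal/mol is 7.6 kcal/mol, while the conductor-like model of toluene gives 7.7 kcal/mol, and that leaves 0.1 kcal/mol, inside the margin; the barrier in the gas phase, left as it is, lies 5.3 kcal/mol from the value computed in the conductor-like model of toluene. This step's gas-phase barrier is better taken from ωB97M-V/def2-TZVP, which on the same geometries gives 9.7 kcal/mol.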